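Notes to self, one step only. The forecaster could see the structures, the bonds that change, the level and the medium; it could not see a single energy, length or charge from the calculation.

The step as drawn: `Fc1cc(F)cc([C:6]2=[CH:8][CH:9]=[CH:3][C@@H:4]2[SiH3:2])c1>>Fc1cc(F)cc([C@@:6]2([SiH3:2])[CH:8]=[CH:9][CH:3]=[CH:4]2)c1`.

As drawn, from left to right, this step is a [1,5]-sigmatropic shift of a silyl group around a cyclopentadiene ring.

Reading the drawing: in the reactant the silyl group sits on the saturated ring carbon C4, and the difluorophenyl group sits on the trigonal ring carbon C6. C4 and C6 are neighbours in the five-membered ring. In the product C6 carries both groups. Si2-C6 forms and Si2-C4 breaks. C4-C3 rises to a double bond, C8-C9 rises to a double bond, C6-C8 drops to a single bond and C9-C3 drops to a single bond.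

The forecaster pictured the silyl group bridging the C4-C6 edge at the saddle point, partly bonded to both carbons. It reasoned that the aryl group would lose its conjugation with the diene once C6 became tetrahedral. The forecaster concluded that the step would be uphill. It argued that an uphill step should push the saddle point toward the product. The breaking bond to C4 should then be somewhat longer than the forming bond to C6, and the transition state should be late. The forecaster also thought that the electron-poor aryl group would make C6 slightly less willing to accept the silicon. It expected a barrier somewhat above that of the bare ring without the aryl group.

Now the calculation. The level is ωB97M-V/def2-TZVP//B3LYP-D3(BJ)/def2-SVP in the gas phase and the energies are given in electronic energy, unless something else is named; a barrier is counted from the reactant at its lowest located minimum.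

For this shift the calculation gives a barrier in electronic energy above the reactant at its lowest located minimum at ωB97M-V/def2-TZVP//B3LYP-D3(BJ)/def2-SVP in the gas phase that comes to 14.6 kcal/mol. The blind forecast of 16.0 kcal/mol for the barrier in electronic energy above the reactant at its lowest located minimum at ωB97M-V/def2-TZVP//B3LYP-D3(BJ)/def2-SVP in the gas phase lies 1.4 kcal/mol over the calculated value and counts as a hit.

Next comes a 5.4 kcal/mol reaction energy in electronic energy between the separate, relaxed molecules of the two sides at ωB97M-V/def2-TZVP//B3LYP-D3(BJ)/def2-SVP in the gas phase.

On to the geometry. Take the silicon on C4: there is an Si2-C4 distance of 1.92 Å at the reactant end of the path, then an Si2-C4 distance of 2.19 Å at the transition state. The forecast of 2.30 Å for Si2-C4 is 0.11 Å longer than the calculated value and counts as a hit.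

The optimised saddle point also has an Si2-C6 distance of 2.16 Å. The forecast of 2.18 Å for Si2-C6 is 0.02 Å longer than the calculated value and counts as a hit. Further on stands an Si2-C6 distance of 1.95 Å at the product end of the path.

How far have the bonds come? The bond orders are of Wiberg's kind, in the IAO basis and the charges are IAO charges, at B3LYP-D3(BJ)/def2-SVP. The two silicon contacts carry a bond order of 0.41 for Si2-C6 at the transition state and a bond order of 0.40 for Si2-C4. Around the ring stand a bond order of 1.37 for C4-C3 and a bond order of 1.48 for C8-C9. The remaining two ring bonds on the list come with a bond order of 1.27 for C6-C8 and a bond order of 1.41 for C9-C3.

Charges next, starting at C4: -0.35 e on C4 at the reactant end of the path, then -0.24 e on C4 at the transition state. For C6 the pair is -0.01 e on C6 at the reactant end of the path, then -0.10 e on C6 at the transition state. For the silicon the pair is 0.65 e on Si2 at the reactant end of the path, then 0.69 e on Si2 at the transition state.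

Last question, the look of the saddle point. Si2-C6 stands at 54% of its change in bond order, and Si2-C4 stands at 54% of its change in bond order. On average the two forming and breaking bonds stand at 54% of their change in bond order. The path runs in one stage, with a synchronicity of 1.00 at the transition state. The blind forecast that the transition state would be late does not hold: the transition state is central.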